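I start from the drawing: `O=[C:2]=[CH:6]Cl.O=[N+]([O-])c1cccc([CH:7]=[O:9])c1>>O=[N+]([O-])c1cccc([C@@H:7]2[C@@H:6](Cl)[C:2](=O)[O:9]2)c1`. On the left, C6 carries a chlorine and one hydrogen and stands double-bonded to C2. C2 carries a second double bond, to its own oxygen. On the right, C7 carries one hydrogen and the double-bonded O9, and it sits on a benzene ring. That ring also bears a nitro group, meta to the ring carbon that holds C7. Partner A is `O=[C:2]=[CH:6]Cl`, which bears C2 and C6, and partner B is `[O:9]=[CH:7]c1cccc([N+](=O)[O-])c1`, which bears C7 and O9. The step drawn here, read from left to right, is a [2+2] cycloaddition of a ketene with a carbonyl compound to a beta-lactone.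

I write down what must change. Two bonds form: C6-C7 and C2-O9. C6-C2 drops to a single bond. C7-O9 drops to a single bond. The product is `O=[C:2]1[O:9][C@H:7](c2cccc([N+](=O)[O-])c2)[C@H:6]1Cl`, with a four-membered ring. The chlorine stays on C6, and the nitro-bearing ring stays on C7.

Before any number, I set out what a forecaster reasoned from these structures. The forecaster reasoned that C2 would be strongly electrophilic. It thought the chlorine on C6 should sharpen that further. It judged that O9 would remain a reasonable donor despite the nitro group. The forecaster concluded that O9 would attack C2 first and that C6-C7 would trail. It expected a short C2-O9 contact at the transition state and a long C6-C7 one. The forecaster argued that the nitro group should help the barrier only slightly. It reasoned that a step with no catalyst would get no help from elsewhere.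

Now I go to the saddle point. The optimised structure has lengths of 2.57 Å for C6-C7 and 1.66 Å for C2-O9 at the transition state. The forecast of 2.40 Å for C6-C7 was 0.17 Å too short. On the oxygen side, the forecast of 1.75 Å for C2-O9 was 0.09 Å too long, which counts as a hit. I compare that with the end of the path. The finished ring has a C6-C7 distance of 1.55 Å at the product end of the path and a C2-O9 distance of 1.37 Å.

How far has each bond come? The charges are IAO charges and the bond orders are of Wiberg's kind, in the IAO basis, at B3LYP-D3(BJ)/def2-SVP. For the forming bonds I read C6-C7 with a bond order of 0.20 at the transition state and C2-O9 with a bond order of 0.55. For the two old double bonds I read C6-C2 with a bond order of 1.37 and C7-O9 with a bond order of 1.41. In terms of progress, C6-C7 has made 21% of its change in bond order, and C2-O9 has made 51% of its change in bond order. Along the path C6-C7 lags behind C2-O9. The blind forecast that C2-O9 would be further along than C6-C7 at the transition state holds: C2-O9 is further along than C6-C7 at the transition state. I place the saddle point on the path next: the two forming bonds have made 36% of their change in bond order on average at the transition state, and the transition state is early.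

Which partner gives electrons? Partner B has given up 0.10 e of charge at the transition state, and partner A has taken up 0.10 e of charge at the transition state.

Now the energies. Barriers are counted from the complex of the two partners; unless something else is named they are given in free energy (low modes after Grimme, 1 atm), in the gas phase, at ωB97M-V/def2-TZVP//B3LYP-D3(BJ)/def2-SVP. Which orbital pair lies closer? The gap from the HOMO of partner A to the LUMO of partner B at B3LYP-D3(BJ)/def2-SVP, 3.6 eV, is smaller than the gap from the HOMO of partner B to the LUMO of partner A at B3LYP-D3(BJ)/def2-SVP, 5.5 eV. What does it cost to bend each partner into shape? The electronic distortion energy of partner B at B3LYP-D3(BJ)/def2-SVP in the gas phase, 4.5 kcal/mol, is smaller than that of partner A, 20.8 kcal/mol. Against that cost stands an electronic interaction energy of -14.8 kcal/mol between the two distorted partners at the transition state at B3LYP-D3(BJ)/def2-SVP in the gas phase.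

How high is the climb? The calculation gives a barrier of 24.3 kcal/mol in free energy (low modes after Grimme, 1 atm) above the complex of the two partners at ωB97M-V/def2-TZVP//B3LYP-D3(BJ)/def2-SVP in the gas phase. The blind forecast of 29.0 kcal/mol for the barrier in free energy (low modes after Grimme, 1 atm) above the complex of the two partners at ωB97M-V/def2-TZVP//B3LYP-D3(BJ)/def2-SVP in the gas phase was 4.7 kcal/mol too high. Where does the step end? It ends with a reaction energy of -24.1 kcal/mol in free energy (low modes after Grimme, 1 atm) between the minima at the two ends of the path at ωB97M-V/def2-TZVP//B3LYP-D3(BJ)/def2-SVP in the gas phase.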